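Question: for the reaction `C/[C-:2]=[NH+:8]/[C:6](C)=O.[CH4:1]>>C[CH:6]=O.C[C:2](=[NH:8])[CH3:1]`, follow the changing bonds along the computed path and state where the transition state lies, how high it stands and what can be said on the sequence of the bond changes.

Answer. At the reactant end there are two molecules. One is `C/[C-:2]=[NH+:8]/[C:6](C)=O`: here C2 carries a formal negative charge and a methyl group, N8 carries a formal positive charge and one hydrogen, and N8 is joined to the carbonyl carbon C6 of an acetyl group. The other is methane, `[CH4:1]`, from which one hydrogen, H1, and the carbon C1 take part. The products are acetaldehyde, `C[CH:6]=O`, and the imine `C[C:2](=[NH:8])[CH3:1]`.

Reading the two sides against each other gives the list of changes. Methane is split: C1-H1 breaks. Its methyl part goes to the charged carbon, and C1-C2 forms. Its hydrogen goes to the acetyl carbon, and C6-H1 forms. The acetyl group leaves nitrogen, and N8-C6 breaks. Two bonds form and two break. The reacting atoms C1, C2, N8, C6 and H1 make up a ring of five atoms at the transition state.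

Three questions are open. Where on the path does the transition state come? How high is it? Is there an order among the bond changes that the calculation can name?

Two conventions are needed for what comes next. For the energies, barriers are counted from the complex of the two partners; unless something else is named they are given in electronic energy, in the gas phase, at B3LYP-D3(BJ)/def2-SVP. For the bonds, the bond orders are of Wiberg's kind, in the IAO basis.

The place to look at now is the link between nitrogen and the acetyl carbon, beside the two contacts that methane makes with C2 and C6. 24% into the stretch of the path in which the bonds change, the electronic energy at B3LYP-D3(BJ)/def2-SVP in the gas phase stands at 50.7 kcal/mol above the complex of the two partners; C1-C2 is 2.63 Å long (bond order 0.03), C6-H1 is 1.88 Å long (0.05), C1-H1 is 1.08 Å long (0.93), N8-C6 is 1.76 Å long (0.67).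

Next comes the top of the profile. On its position, the transition state comes at 53% of the stretch of the path in which the bonds change. What do the four bonds look like there, in particular the hydrogen between its two carbons? 53% into the stretch of the path in which the bonds change, the electronic energy at B3LYP-D3(BJ)/def2-SVP in the gas phase stands at 75.7 kcal/mol above the complex of the two partners; C1-C2 is 2.32 Å long (bond order 0.35), C6-H1 is 1.32 Å long (0.48), C1-H1 is 1.38 Å long (0.46), N8-C6 is 2.00 Å long (0.33). The height of this point above the start is, in the calculation, a 75.7 kcal/mol barrier in electronic energy above the complex of the two partners at B3LYP-D3(BJ)/def2-SVP in the gas phase. Single-point energies on the same geometries yield an 86.0 kcal/mol barrier in electronic energy above the complex of the two partners at ωB97M-V/def2-TZVP//B3LYP-D3(BJ)/def2-SVP in the gas phase.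

Now the question of sequence. For one pair of bonds the computed bond orders allow a statement: along the path C1-C2 lags behind N8-C6. The markers behind it are these: N8-C6 reaches half of its change at 40% of the stretch of the path in which the bonds change, and C1-C2 reaches half of its change at 57% of that stretch.

What remains is the product end. There the things to inspect are the new link between the methyl carbon and C2, the hydrogen on the acetyl carbon, and the distance that has opened between N8 and C6. 99% into the stretch of the path in which the bonds change, the electronic energy at B3LYP-D3(BJ)/def2-SVP in the gas phase stands at 12.4 kcal/mol above the complex of the two partners; C1-C2 is 1.70 Å long (bond order 0.96), C6-H1 is 1.07 Å long (0.89), C1-H1 is 2.00 Å long (0.01), N8-C6 is 2.23 Å long (0.13).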